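The bonds to make and break can be read off `FC(F)(F)c1cccc(-c2cc[n:3]cc2)c1.[CH2:7]1[O:6][O:1]1>>FC(F)(F)c1cccc(-c2cc[n+:3]([O-:6])cc2)c1.[CH2:7]=[O:1]`: N3-O6 forms, while O6-O1 and O6-C7 break. The step drawn here, read from left to right, is an oxidation of a pyridine at nitrogen to its N-oxide by a dioxirane.

On the left stand two molecules. One of them, `FC(F)(F)c1cccc(-c2cc[n:3]cc2)c1`, is a pyridine whose ring nitrogen N3 is neutral and bonded to two ring carbons and to no other atom. The ring carbon para to N3 carries a phenyl ring, and that phenyl ring bears a trifluoromethyl group meta to the carbon-carbon bond joining the two rings. The other, `[CH2:7]1[O:6][O:1]1`, is the dioxirane, a three-membered ring of C7, O6 and O1. C7 is a methylene carbon with two hydrogens, bonded to both oxygens, and the two oxygens are bonded to each other as well. Each oxygen in that ring has two single bonds.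

On the right stand two molecules again. In `[O-:6][n+:3]1ccc(-c2cccc(C(F)(F)F)c2)cc1`, O6 has passed to N3 and has no other bond. As drawn, N3 carries a formal positive charge and O6 a formal negative charge. The other product, `[CH2:7]=[O:1]`, is formaldehyde, made up of C7 with its two hydrogens and O1. O1-C7 rises to a double bond. The three-membered ring is gone.

The energies are electronic, in the gas phase; the two levels differ in how the energy is computed, not in the structures: the geometries are those of B3LYP-D3(BJ)/def2-SVP; a reaction energy is the difference between the separate, relaxed molecules of the two sides. The reaction energy of this step is -34.1 kcal/mol at B3LYP/def2-SVP, -34.8 kcal/mol at B3LYP-D3(BJ)/def2-SVP: the reaction energy shifts by -0.7 kcal/mol. In this class, with 36 steps counted, the same change of level shifts the reaction energy by -0.7 kcal/mol in the median, by -1.3 kcal/mol to -0.3 kcal/mol in eight of ten; this step, not one of those counted, lies inside that span. For a further step of this class, take 0.7 kcal/mol off the value at B3LYP/def2-SVP, and the result estimates that step's reaction energy at B3LYP-D3(BJ)/def2-SVP, allowing 0.6 kcal/mol (how far that span reaches from its median); what the margin covers is the shift's spread among the counted steps, not the error of either level; 0.6 kcal/mol of margin on a median of 0.7 kcal/mol is more than half: what carries to a further step is the direction of the shift more than its size. Worked on this step, -34.1 kcal/mol less 0.7 kcal/mol makes -34.8 kcal/mol: the value at B3LYP-D3(BJ)/def2-SVP, to the tenth; the rule aside, 0.7 kcal/mol separates the value at B3LYP/def2-SVP from the value at B3LYP-D3(BJ)/def2-SVP. B3LYP-D3(BJ)/def2-SVP puts this step's reaction energy too low: on the same geometries ωB97M-V/def2-TZVP gives -27.0 kcal/mol.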